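Two reactants meet in this case, and each carries its reacting atoms in plain view. On one side stands `[BH3-][NH3+]`, with three hydrogens on boron and three on nitrogen, a formal negative charge on boron and a formal positive charge on nitrogen. On the other side stands the ketone `CC(=O)CC1OCCO1`. Its carbonyl carbon bears a methyl group and a methylene group, and that methylene links the carbonyl carbon to a five-membered ring of two oxygens and three carbons. The whole step, with its reacting atoms labelled, is drawn as `[BH3-:2][NH3+:1].C[C:5](CC1OCCO1)=[O:4]>>[BH2:2][NH2:1].C[C@@H:5](CC1OCCO1)[OH:4]`.

On the left-hand side, H1 sits on N1 and H2 sits on B2, while O4 and C5 are the two ends of the carbonyl group. On the right-hand side, the former H1 stands on O4 and the former H2 stands on C5. Two bonds therefore break, H1-N1 and B2-H2, and two form, H1-O4 and H2-C5. C5-O4 drops to a single bond in the same step. The first reactant hands over one hydrogen from boron and one from nitrogen, which leaves `[BH2:2][NH2:1]`, where boron and nitrogen each carry two hydrogens and neither bears a formal charge. The ketone becomes the alcohol `C[C@H:5]([OH:4])CC1OCCO1`. C5 now has four different neighbours, namely the methyl group, the methylene group, the former H2 and O4, and the product is drawn with one defined configuration at that carbon. The ring with its two oxygens stands unchanged on both sides of the arrow, one methylene away from the carbinol carbon. All of this comes from the drawing alone. What remains is the height of the saddle point that joins these reactants to these products.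

Each number in a solvent rests on single points at the gas-phase geometries, in electronic energy at B3LYP-D3(BJ)/def2-SVP, and is set against the gas phase; the barrier is counted from the complex of the two partners; up to 0.5 kcal/mol counts as about the same. For the transfer of H1 and H2 the calculation finds a barrier of 15.0 kcal/mol in the gas phase. With the conductor-like model, acetonitrile raises the barrier by 3.5 kcal/mol; toluene raises it by 1.9 kcal/mol. With SMD, acetonitrile raises the barrier by 5.1 kcal/mol; toluene raises it by 2.3 kcal/mol. For acetonitrile SMD leaves the barrier 1.6 kcal/mol above the conductor-like model's, the larger of the two gaps between the models. Charges are IAO charges. Of the named atoms, N1 and B2 are the nitrogen and boron of the first reactant, H1 and H2 are the hydrogens they hand over, and O4 and C5 are the carbonyl oxygen and carbon; H1-N1 and B2-H2 break, H1-O4 and H2-C5 form, and C5-O4 drops to a single bond. The named atoms bear about as much charge, whatever its sign, at the transition state as at the reactant end of the path. Of every 100 steps computed alike whose named atoms bear about as much charge, signs aside, at the transition state, acetonitrile in the conductor-like model lowers the barrier in 51, leaves it about the same in 33 and raises it in 16: this step is one of the 16 with the higher barrier; in SMD acetonitrile raises this step's barrier.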